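Two new bonds have to be made in `CC[N:4]=[N+:7]=[N-:9].CN(C)/[CH:2]=[CH:6]/C#N>>CC[N:4]1[N:7]=[N:9][C@H:6](C#N)[C@H:2]1N(C)C`: N4-C2 and N9-C6. On the azide side, N4 carries the ethyl group, N7 stands in the middle of the chain of three nitrogens with a formal positive charge, and N9 is the terminal atom with a formal negative charge. On the alkene side, C2 carries the dimethylamino group and C6 the cyano group, and a double bond joins the two carbons. In the drawn product those charges are gone. N4-N7 drops to a single bond, C2-C6 drops to a single bond, and a double bond joins N7 and N9. The five atoms N4, N7, N9, C6 and C2 make up a ring, with the ethyl group still on N4, the dimethylamino group still on C2 and the cyano group still on C6. Both ring carbons are drawn as stereocentres.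

As drawn, from left to right, this step is a 1,3-dipolar cycloaddition of an azide to an alkene.

Each of the two new bonds has a length and a bond order at every point of the path, and those numbers carry the account from here. The charges are IAO charges and the bond orders are of Wiberg's kind, in the IAO basis. Energies come with them. The setting, unless another is named: electronic energy, B3LYP-D3(BJ)/def2-SVP, the gas phase, with a barrier measured from the complex of the two partners.

The pairs to look at are N4 with C2 and N9 with C6: once 1% of the stretch of the path in which the bonds change lies behind, the electronic energy at B3LYP-D3(BJ)/def2-SVP in the gas phase has come to 12.7 kcal/mol above the complex of the two partners; N4-C2 measures 2.53 Å (bond order 0.05), N9-C6 measures 2.58 Å (0.05).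

Where on the way does the transition state lie? The transition state comes at 46% of the stretch of the path in which the bonds change.

How high does it stand? The calculation gives a 24.2 kcal/mol barrier above the complex of the two partners, in electronic energy at B3LYP-D3(BJ)/def2-SVP in the gas phase. Beside that value stands a 26.6 kcal/mol barrier above the complex of the two partners, in electronic energy at ωB97M-V/def2-TZVP//B3LYP-D3(BJ)/def2-SVP in the gas phase.

How far have the two forming bonds come at the transition state? At the transition state the two forming bonds stand, on average, at 41% of their change in bond order; under 40% counts as early and over 60% as late, so it is central; the per cent of the stretch measures something else, the place on the way.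

Which of the two new bonds has come further there? N9-C6 is further along than N4-C2 at the transition state.

Do the two new bonds change together, or one after the other? Along the path N4-C2 lags behind N9-C6. N9-C6 reaches half of its change at 46% of the stretch of the path in which the bonds change, and N4-C2 reaches half of its change at 64% of that stretch. The path has a single stage.

Now the same two pairs, N4 with C2 and N9 with C6, once again: once 97% of the stretch of the path in which the bonds change lies behind, the electronic energy at B3LYP-D3(BJ)/def2-SVP in the gas phase has come to 4.6 kcal/mol above the complex of the two partners; N4-C2 measures 1.63 Å (bond order 0.81), N9-C6 measures 1.51 Å (0.94). The path goes on beyond the point at 97% of that stretch: the energy there is still 9.1 kcal/mol above the minimum at the product end of the path. The step has a reaction energy that comes to -4.5 kcal/mol between the minima at the two ends of the path, in electronic energy at B3LYP-D3(BJ)/def2-SVP in the gas phase. On the same geometries the more reliable ωB97M-V/def2-TZVP gives this step a reaction energy of -12.2 kcal/mol.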